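`COC(OC)[C:8]1([N+:9](=[O:2])[O-:5])CC[CH2:3]1>>COC(OC)[C:8]1=[CH:3]CC1.[N:9](=[O:2])[OH:5]`

`Fc1c(F)c(F)c([C:8]2([N+:9](=[O:2])[O-:5])CC[CH2:3]2)c(F)c1F>>[O:2]=[N:9][OH:5].Fc1c(F)c(F)c([C:8]2=[CH:3]CC2)c(F)c1F`

Each of the two reactions drawn here, read from left to right, is a five-centre loss of nitrous acid from a nitroalkane.

The single change between the two structures is the group on C8. The dimethoxymethyl member carries a carbon there with one hydrogen and two methoxy groups, and the pentafluorophenyl member carries a benzene ring with fluorine on five of its carbons, joined through the sixth. The rest of the two reactants is the same. Each is a four-membered carbon ring. C8 is a ring carbon that holds the nitro group as well as the changed group, and it has no hydrogen. The nitro group is bound through its nitrogen, N9, and its two oxygens are O2 and O5. Next to C8 in the ring stands C3, a methylene carbon, and one of its two hydrogens is H3.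

The same bonds change in both reactions. The H3-C3 bond breaks and the H3-O5 bond forms, so H3 passes from the ring carbon to a nitro oxygen. The C8-N9 bond breaks, and C3-C8 rises to a double bond. The changed group sits directly on C8, an atom that loses its bond to N9, and no bond inside the group forms or breaks.

Each reaction gives two products. One is nitrous acid, built from N9, O2, O5 and H3. The other is the carbon ring, with the changed group still on C8.

Which barrier is the lower is said only for gaps over 1.0 kcal/mol; all barriers here are electronic energies in the gas phase; either member's barrier starts from the reactant at its lowest located minimum; the geometries come from B3LYP-D3(BJ)/def2-SVP for both levels.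

At B3LYP-D3(BJ)/def2-SVP one finds a barrier of 47.6 kcal/mol for the dimethoxymethyl member and of 42.0 kcal/mol for the pentafluorophenyl member; the gap is 5.6 kcal/mol, and the lower barrier is the pentafluorophenyl member's.

At ωB97M-V/def2-TZVP the barrier is 49.9 kcal/mol for the dimethoxymethyl member and 46.5 kcal/mol for the pentafluorophenyl member; the pentafluorophenyl member's is the lower by 3.4 kcal/mol.

The change from B3LYP-D3(BJ)/def2-SVP to ωB97M-V/def2-TZVP moves the dimethoxymethyl member's barrier by +2.3 kcal/mol and the pentafluorophenyl member's by +4.5 kcal/mol; with its sign, as the pentafluorophenyl member's barrier less the dimethoxymethyl member's, the gap reads -5.6 kcal/mol and then -3.4 kcal/mol: a move of 2.2 kcal/mol.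

With 88 pairs of 93 reactions of this class counted, a barrier's move has a median size of 3.4 kcal/mol, a gap's move one of 0.5 kcal/mol, and eight of ten gaps move by no more than 1.3 kcal/mol; taken over the 46 pairs whose gap is called at B3LYP-D3(BJ)/def2-SVP: the same order at ωB97M-V/def2-TZVP in 38, the other order in none, too close to call in 8; this pair is among those counted.

With a further pair of the class in view, what the gap is at B3LYP-D3(BJ)/def2-SVP serves as the estimate at ωB97M-V/def2-TZVP, and eight of ten stay within 1.3 kcal/mol of that; against a gap's 0.5 kcal/mol, a barrier's own median move is 3.4 kcal/mol: twice as much or more; none of these numbers says how accurate either level is.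

Worked on this pair: a move of 2.2 kcal/mol, beyond the allowance of 1.3 kcal/mol; and the order stands: the lower barrier is the pentafluorophenyl member's at B3LYP-D3(BJ)/def2-SVP and at ωB97M-V/def2-TZVP.

How often such an estimate holds was counted on some computed cases of the class; for further cases it may hold less often.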